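I read the drawing before anything else: `Cl[C:9]([CH:2]=[CH2:1])=[CH2:7].CC/[CH:4]=[N:3]/C>>CC[C@H:4]1[CH2:1][CH:2]=[C:9](Cl)[CH2:7][N:3]1C`. Chlorine sits on C9, and C9 stands between C2 and C7. C1 and C7 are the methylene ends of the diene. C4 carries an ethyl group. N3 carries a methyl group. I commit to the bonds. C1-C4 forms. C7-N3 forms. C2-C9 rises to a double bond. C1-C2 and C9-C7 each drop to a single bond, and C4-N3 drops to a single bond. The product ring has six atoms, with the chlorine still on C9.

The step drawn here, read from left to right, is a hetero-Diels-Alder reaction of a diene with a heterodienophile.

What should the barrier be? The forecaster reasoned that an imine with no activating group and no acid at nitrogen would be a sluggish partner. It judged that the orbital match with the diene would be mediocre. It thought the chlorine on C9 would do little to speed the step. It expected the ethyl and methyl groups to get in the way at both forming bonds.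

And the energy of the whole step? The forecaster reasoned that new sigma bonds in place of pi bonds should release energy. It argued that the carbon-nitrogen double bond would be worth more than a carbon-carbon one. It also thought that eclipsing in the product ring would trim the gain.

Now I need numbers. Unless something else is named, an energy here is an electronic energy at ωB97M-V/def2-TZVP on geometries from B3LYP-D3(BJ)/def2-SVP in the gas phase and a barrier is counted from the separated molecules. The transition state computed for this step is the endo one; the exo one lies lower in energy. I start from the bare surface, where the step has a barrier of 27.4 kcal/mol above the separated molecules, in electronic energy at ωB97M-V/def2-TZVP//B3LYP-D3(BJ)/def2-SVP in the gas phase. The blind forecast of 28.0 kcal/mol for the barrier in electronic energy above the separated molecules at ωB97M-V/def2-TZVP//B3LYP-D3(BJ)/def2-SVP in the gas phase came out 0.6 kcal/mol too high, which counts as a hit.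

I walk through the kinds of energy. With zero-point energy, I get a barrier of 29.4 kcal/mol above the separated molecules, in electronic energy with zero-point energy at ωB97M-V/def2-TZVP//B3LYP-D3(BJ)/def2-SVP in the gas phase. Enthalpy comes next, with a barrier of 28.5 kcal/mol above the separated molecules, in enthalpy at ωB97M-V/def2-TZVP//B3LYP-D3(BJ)/def2-SVP in the gas phase.

The free energy of activation is the free-energy gap between the saddle point and the starting molecules at a chosen standard state.

The harmonic treatment gives a barrier of 43.0 kcal/mol above the separated molecules, in free energy (harmonic, 1 atm) at ωB97M-V/def2-TZVP//B3LYP-D3(BJ)/def2-SVP in the gas phase. I change the low modes and the standard state in one move, and I get a barrier of 41.4 kcal/mol above the separated molecules, in free energy (low modes after Grimme, 1 M) at ωB97M-V/def2-TZVP//B3LYP-D3(BJ)/def2-SVP in the gas phase.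

Next I keep the geometries and swap the method. The barrier in electronic energy above the separated molecules in the gas phase, always with the saddle point and the minima on both sides as optimised at B3LYP-D3(BJ)/def2-SVP, comes to 21.3 kcal/mol at B3LYP-D3(BJ)/def2-SVP, 24.6 kcal/mol at M06-2X/6-311+G(d,p), 19.4 kcal/mol at PBE0-D3(BJ)/def2-SVP, 24.8 kcal/mol at ωB97X-D/def2-SVP and 27.4 kcal/mol at ωB97M-V/def2-TZVP.

I turn to the surroundings of the molecules. Going from the gas phase to the SMD (solvation model based on density) continuum model of toluene at B3LYP-D3(BJ)/def2-SVP, in electronic energy, moves the barrier, counted from the separated molecules, by 0.1 kcal/mol: the two values count as about the same. Next, going from the gas phase to the SMD (solvation model based on density) continuum model of acetonitrile at B3LYP-D3(BJ)/def2-SVP, in electronic energy, moves the barrier, counted from the separated molecules, by 0.0 kcal/mol: the two values count as about the same.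

Now I look at where the step leads. The path has a reaction energy that comes to -32.8 kcal/mol between the minima at the two ends of the path, in electronic energy at ωB97M-V/def2-TZVP//B3LYP-D3(BJ)/def2-SVP in the gas phase. The two sides show a reaction energy that comes to -33.7 kcal/mol between the separate, relaxed molecules of the two sides, in electronic energy at ωB97M-V/def2-TZVP//B3LYP-D3(BJ)/def2-SVP in the gas phase. The blind forecast of -25.0 kcal/mol for the reaction energy in electronic energy between the separate, relaxed molecules of the two sides at ωB97M-V/def2-TZVP//B3LYP-D3(BJ)/def2-SVP in the gas phase came out 8.7 kcal/mol too high.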